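Where on its path does the saddle point of this step lie, and how does that compare with other steps of its kind?

The ring of atoms in which the bonds change comes out of this drawing: `COC(=O)[C:3](C#N)=[N+:7]=[N-:4].NC(=O)[CH:2]=[CH2:9]>>COC(=O)[C@@:3]1(C#N)[N:7]=[N:4][C@H:2](C(N)=O)[CH2:9]1`. Five atoms make up that ring at the saddle point: C3, N7, N4, C2 and C9. As drawn, from left to right, this step is a 1,3-dipolar cycloaddition of a diazo compound to an alkene.

Let us go round those atoms one partner at a time. The diazo compound supplies three of them. C3 is the diazo carbon, and it carries no hydrogen. It bears two groups, a methyl ester group and a cyano group, and each is joined to C3 through its own carbon atom. C3 is double-bonded to N7, which has a formal positive charge, and N7 is double-bonded to the terminal atom N4, which has a formal negative charge.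

The alkene is acrylamide, and it supplies the other two ring atoms. C2 bears one hydrogen and the primary amide group, attached through the carbonyl carbon. C9 is the unsubstituted methylene end, with two hydrogens. C2 and C9 are joined by the double bond.

Now read across the arrow. Two bonds form, and both link one partner to the other. C3-C9 joins the diazo carbon to the methylene end, and N4-C2 joins the terminal nitrogen to the carbon that bears the amide group. C3-N7 drops to a single bond, and C9-C2 drops to a single bond. N7-N4 is drawn as a double bond on both sides of the arrow.

The product has neither formal charge. Its atoms are linked in a closed ring in the sequence C3, N7, N4, C2, C9 and back to C3. In that ring C3 keeps the methyl ester and cyano groups, C2 keeps the amide group and its hydrogen, and C9 is a methylene group between C3 and C2. As drawn, C3 and C2 are both stereocentres, each with a defined configuration.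

At B3LYP-D3(BJ)/def2-SVP in the gas phase: electronic energies, counted from the complex of the two partners; a bond's progress is the share made of its change in Wiberg bond order between the path's two ends. The step has a barrier of 23.3 kcal/mol and a reaction energy of -15.8 kcal/mol. At the saddle point C3-C9 measures 2.16 Å (bond order 0.39) and N4-C2 measures 2.19 Å (bond order 0.34). There the two forming bonds have come 37% of their way on the mean; in its class, 657 steps computed alike, the median is 34% and eight of ten lie between 27% and 39%: this step lies inside that span. These steps split at their median reaction energy, -23.3 kcal/mol: the more downhill half has its saddle points at a median of 32%, the other half at 37%: in this class the bonds have come less far at the saddle points of the more downhill steps; this step is of the less downhill half. Three classes computed alike, in the order of their median reaction energies, each with that median and with the median of how far the bonds have come at its saddle points: 145 steps of the kind a 1,3-dipolar cycloaddition of an azide to an alkyne: -66.6 kcal/mol, 22%; this step's own class, 657 steps: -23.3 kcal/mol, 34%; 44 steps of the kind a loss of carbon dioxide from a 1,3,4-oxathiazol-2-one to a nitrile sulfide: +8.6 kcal/mol, 62%. Within 7 points of the median of this step's class: there lie eight of ten or more of its steps, and so much a next step of the class has to allow for; less far the more downhill that next step is. For steps of this kind the more reliable ωB97M-V/def2-TZVP puts the reaction energy about 8 kcal/mol lower than B3LYP-D3(BJ)/def2-SVP does, which would make it about -24 kcal/mol for this step. At ωB97M-V/def2-TZVP the median reaction energy for this step's class would be about -31 kcal/mol in place of -23.3 kcal/mol. At ωB97M-V/def2-TZVP the median reaction energy for the loss of carbon dioxide from a 1,3,4-oxathiazol-2-one to a nitrile sulfide would be about +18 kcal/mol in place of +8.6 kcal/mol.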